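`C[C@@H:8]1[O:1][C:6](=O)[CH2:4][CH:2]=[C:5]1C1CC1`

Start with what hangs on the reacting atoms. C8 carries a methyl group and one hydrogen, and it is the stereocentre of the reactant, `C[C@@H:8]1[O:1][C:6](=O)[CH2:4][CH:2]=[C:5]1C1CC1`. C5, its ring neighbour on the carbon side, carries a cyclopropyl group and is one end of the ring's double bond. C2 is the other end of that double bond and carries one hydrogen. C4 is a methylene carbon between C2 and C6. C6 is the carbonyl carbon: it has its exocyclic oxygen and is also bonded to the ring oxygen O1, which links it to C8. The reactant is one six-membered ring with one oxygen in it, plus a methyl group and a three-membered carbon ring as substituents.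

Now the reaction as drawn. C4-C6 breaks and C8-O1 breaks, and the ring comes apart into two molecules. O1-C6 rises to a double bond. The carbonyl carbon leaves with both of its oxygens as carbon dioxide, `O=C=O`. On the carbon side, C4-C2 rises to a double bond, C5-C8 rises to a double bond, and C2-C5 drops to a single bond.

The four ring carbons left behind make up the diene, `[CH2:4]=[CH:2]/[C:5](=[CH:8]\C)C1CC1`, in the chain C8, C5, C2, C4. The methyl group stays on C8, which keeps its one hydrogen and is no longer a stereocentre. The cyclopropyl group stays on C5, an inner carbon of the diene. C2 is the other inner carbon, still with its one hydrogen, and C4 is the methylene end of the diene.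

This reaction's class has a card, which rests on 53 reactions of our own computing; each is, as drawn, a retro-hetero-Diels-Alder loss of carbon dioxide from a 3,6-dihydro-2-pyranone to a diene, and has a path that joins its two ends; all of them are computed here along the path that forms the new stereogenic double bond in the (E) form, and start from a 3,6-dihydro-2-pyranone with groups at position 6 and on the double bond. The level is ωB97M-V/def2-TZVP//B3LYP-D3(BJ)/def2-SVP in the gas phase, the energies are electronic, and a barrier counts from the minimum at the reactant end of the path. From 36.3 kcal/mol to 50.2 kcal/mol run the middle eight tenths of the card's barriers; the median of all is 40.6 kcal/mol. The card's test on itself: each member is left out in turn and given the median of the others; the mean absolute error is 4.9 kcal/mol, and 21% of the estimates lie within two kcal/mol. This reaction's own estimate, made without it, is 40.5 kcal/mol. Its calculated barrier is 51.0 kcal/mol. Among the card's barriers this one lies over the upper end of the span that holds eight of ten. The estimate came out 10.5 kcal/mol too low, a miss larger than the card's mean error of 4.9 kcal/mol. At the saddle point, for C4-C6 eight of ten of the card's reactions have 1.69 Å to 1.81 Å, the card estimates 1.74 Å, and the calculation gives 1.79 Å; for C8-O1 eight of ten of the card's reactions have 2.20 Å to 2.26 Å, the card estimates 2.23 Å, and the calculation gives 2.24 Å. Judged by how far the bond changes have come, the transition state is central.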